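`[H]/N=[CH:7]\[NH:2]/[N:3]=[C:5](/C)N`

A: The bonds change inside a ring of three atoms at the saddle point: N2, N3 and C7. Here is the step, `[H]/N=[CH:7]\[NH:2]/[N:3]=[C:5](/C)N>>[H]/N=[CH:7]\[N:3]([C:5](C)=[NH2+])[NH-:2]`.

B: Take me through it from the drawing.

A: In `[H]/N=[CH:7]\[NH:2]/[N:3]=[C:5](/C)N` the formimidoyl carbon C7 hangs on N2, and N2 is bonded to N3. C7 moves across to the neighbouring nitrogen. C7-N3 forms and N2-C7 breaks, while N2 and N3 stay joined throughout.

B: And the far end of the molecule?

A: In the reactant C5-N3 is drawn as a double bond. In `[H]/N=[CH:7]\[N:3]([C:5](C)=[NH2+])[NH-:2]` C5-N3 drops to a single bond, the amino nitrogen becomes doubly bonded to C5 and carries a formal positive charge, and N2, now terminal, a formal negative one.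

B: Charges appear where there were none, then. Where do the structures come from?

A: The saddle point and the minima on both sides were optimised at B3LYP-D3(BJ)/def2-SVP. Every other level is a single point on those structures.

B: Then my questions are these. How high is the barrier at each of the other levels? What do the reaction energies come to? By how much does each level move the barrier? Give me the convention before any energy.

A: Throughout, barriers are counted from the minimum at the reactant end of the path; unless something else is named they are given in electronic energy, in the gas phase, at B3LYP-D3(BJ)/def2-SVP. For the climb itself, keeping the structures of the saddle point and of the minima on both sides as B3LYP-D3(BJ)/def2-SVP gave them, the barrier in electronic energy above the minimum at the reactant end of the path in the gas phase is 67.8 kcal/mol at B3LYP-D3(BJ)/def2-SVP, 67.8 kcal/mol at B3LYP/def2-SVP, 66.4 kcal/mol at M06-2X/def2-TZVP and 67.2 kcal/mol at ωB97M-V/def2-TZVP.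

B: Now the reaction energies, in the same order of levels.

A: The optimisation level yields a 41.4 kcal/mol reaction energy in electronic energy between the minima at the two ends of the path at B3LYP-D3(BJ)/def2-SVP in the gas phase. Leaving out the dispersion term, one obtains a 42.9 kcal/mol reaction energy in electronic energy between the minima at the two ends of the path at B3LYP/def2-SVP//B3LYP-D3(BJ)/def2-SVP in the gas phase. Next comes a 41.3 kcal/mol reaction energy in electronic energy between the minima at the two ends of the path at M06-2X/def2-TZVP//B3LYP-D3(BJ)/def2-SVP in the gas phase. The fourth value is a 41.8 kcal/mol reaction energy in electronic energy between the minima at the two ends of the path at ωB97M-V/def2-TZVP//B3LYP-D3(BJ)/def2-SVP in the gas phase.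

B: And the shifts of the barrier against the level of the geometry?

A: Level by level again: set against B3LYP-D3(BJ)/def2-SVP, B3LYP/def2-SVP//B3LYP-D3(BJ)/def2-SVP moves the barrier, counted from the minimum at the reactant end of the path, by 0.0 kcal/mol, which counts as about the same, both in electronic energy in the gas phase.

B: Go on.

A: Set against B3LYP-D3(BJ)/def2-SVP, M06-2X/def2-TZVP//B3LYP-D3(BJ)/def2-SVP lowers the barrier, counted from the minimum at the reactant end of the path, by 1.4 kcal/mol, both in electronic energy in the gas phase.

B: That leaves one level.

A: Set against B3LYP-D3(BJ)/def2-SVP, ωB97M-V/def2-TZVP//B3LYP-D3(BJ)/def2-SVP moves the barrier, counted from the minimum at the reactant end of the path, by 0.6 kcal/mol, which counts as about the same, both in electronic energy in the gas phase.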